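`C[C:1](=O)[C:3]1(c2cccnc2)[CH:6]=[CH:4][CH:2]=[CH:9]1>>C[C:1](=O)[C@H:6]1[C:3](c2cccnc2)=[CH:9][CH:2]=[CH:4]1`

`COC(=O)C[C:3]1([C:1](C)=O)[CH:6]=[CH:4][CH:2]=[CH:9]1>>COC(=O)C[C:3]1=[CH:9][CH:2]=[CH:4][C@@H:6]1[C:1](C)=O`

Read from left to right, both reactions drawn here are of one class: each is a [1,5]-sigmatropic shift of an acyl group around a cyclopentadiene ring.

Both reactants share one skeleton: a five-membered carbon ring, C3, C6, C4, C2 and C9, with double bonds at C6-C4 and C2-C9 and with C3 as its saturated carbon. On C3 sits an acetyl group, bonded through its carbonyl carbon C1. In the 3-pyridyl member and the (methoxycarbonyl)methyl member alike, C1-C6 forms and C1-C3 breaks in the same step, which carries the acetyl group from C3 to the neighbouring ring atom C6. Within the ring, C3-C9 rises to a double bond, C4-C2 rises to a double bond, C6-C4 drops to a single bond and C2-C9 drops to a single bond. The one group that differs stands on C3, a reacting atom that gives up its bond to the acetyl carbon and keeps the group throughout. In the 3-pyridyl member this group is a pyridine ring, bonded to C3 through a ring carbon; in the (methoxycarbonyl)methyl member it is a methylene carbon bearing a methyl ester. Each product is again a cyclopentadiene, with the varied group on the doubly bonded ring carbon C3 and the acetyl group on C6, now the saturated ring carbon, which keeps its hydrogen.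

Each structure is the one optimised at B3LYP-D3(BJ)/def2-SVP, whatever the level of its energy; electronic energy and the gas phase apply to every barrier here; the zero of both barriers is the reactant at its lowest located minimum; two barriers that lie 1.0 kcal/mol or less apart count as too close to call. The 3-pyridyl member comes to a barrier of 15.5 kcal/mol at B3LYP-D3(BJ)/def2-SVP, the (methoxycarbonyl)methyl member to one of 20.3 kcal/mol; the 3-pyridyl member's is the lower by 4.8 kcal/mol. At ωB97M-V/def2-TZVP, the 3-pyridyl member has a barrier of 18.9 kcal/mol and the (methoxycarbonyl)methyl member one of 23.0 kcal/mol; the gap is 4.1 kcal/mol, and the lower barrier is the 3-pyridyl member's. Going from B3LYP-D3(BJ)/def2-SVP to ωB97M-V/def2-TZVP, the barrier of the 3-pyridyl member moves by +3.4 kcal/mol, that of the (methoxycarbonyl)methyl member by +2.7 kcal/mol: the gap (the (methoxycarbonyl)methyl member's barrier less the 3-pyridyl member's) goes from +4.8 kcal/mol to +4.1 kcal/mol and so moves by 0.7 kcal/mol. With 119 pairs of 98 reactions of this class counted, the same change of level moves a barrier by 1.3 kcal/mol in the median and a pair's gap by 0.4 kcal/mol, sizes without sign; eight of ten gaps move by 0.8 kcal/mol or less; of the 33 pairs whose gap is called at B3LYP-D3(BJ)/def2-SVP, the order at ωB97M-V/def2-TZVP is the same in 23, the reverse in none and too close to call in 10; the class's count takes in this pair too. Where a further pair of the class comes in, the gap at B3LYP-D3(BJ)/def2-SVP stands for the gap at ωB97M-V/def2-TZVP, give or take 0.8 kcal/mol in eight cases of ten; the barriers themselves move at least twice as far: 1.3 kcal/mol in the median against 0.4 kcal/mol; these numbers are on the change of level alone, not on how true either level is. Here the gap moves by 0.7 kcal/mol, which is within the allowance of 0.8 kcal/mol; the order of the two holds, with the 3-pyridyl member the lower at B3LYP-D3(BJ)/def2-SVP as at ωB97M-V/def2-TZVP.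

How often such an estimate holds was counted on some computed cases of the class; for further cases it may hold less often.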